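How high is the barrier for closing this ring, and how much does that number depend on the level of theory?

Let us start with the drawing: `CO[C:6](=[CH2:3])[CH-:4][N+:1]#[C:9]c1ccc(Cl)cc1>>CO[C:6]1=[CH:4][N:1]=[C:9](c2ccc(Cl)cc2)[CH2:3]1`. On the left, C9 carries the chlorophenyl ring and is drawn triple-bonded to N1, which holds the formal positive charge. Next to N1 stands C4, a carbon with one hydrogen and the formal negative charge. C4 is joined to C6, which bears the methoxy group and a double bond to the methylene end, C3. The two ends of this chain are C9 and C3, and on the right they are joined: C9-C3 forms. The product as drawn holds a five-membered ring. Reading the two sides against each other, C4-C6 rises to a double bond, C6-C3 drops to a single bond, and C9-N1 is drawn triple on the left and double on the right. The step drawn here, read from left to right, is a 1,5-electrocyclisation of a C-vinyl nitrile ylide.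

The saddle point of this step and the minima on both sides were optimised at B3LYP-D3(BJ)/def2-SVP. Every other level is a single point on those same structures. That leaves two open questions. How high is the barrier at the level of the geometry, and what does each other level do to that number? Energies are given in electronic energy at B3LYP-D3(BJ)/def2-SVP in the gas phase and a barrier is counted from the reactant at its lowest located minimum, unless something else is named.

Take the shifts one at a time. Two levels change only the basis set. Set against B3LYP-D3(BJ)/def2-SVP, B3LYP-D3(BJ)/6-31G(d)//B3LYP-D3(BJ)/def2-SVP lowers the barrier, counted from the reactant at its lowest located minimum, by 1.8 kcal/mol; both barriers are in electronic energy in the gas phase. Set against B3LYP-D3(BJ)/def2-SVP, B3LYP-D3(BJ)/def2-TZVP//B3LYP-D3(BJ)/def2-SVP moves the barrier, counted from the reactant at its lowest located minimum, by 0.8 kcal/mol: the two values count as about the same; both barriers are in electronic energy in the gas phase.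

The next level changes both the density functional and the basis set. Set against B3LYP-D3(BJ)/def2-SVP, M06-2X/6-31G(d)//B3LYP-D3(BJ)/def2-SVP moves the barrier, counted from the reactant at its lowest located minimum, by 0.2 kcal/mol: the two values count as about the same; both barriers are in electronic energy in the gas phase.

The last two levels share a further density functional, the first with the basis set of the geometry and the second with another one. Set against B3LYP-D3(BJ)/def2-SVP, PBE0-D3(BJ)/def2-SVP//B3LYP-D3(BJ)/def2-SVP moves the barrier, counted from the reactant at its lowest located minimum, by 0.6 kcal/mol: the two values count as about the same; both barriers are in electronic energy in the gas phase. Set against B3LYP-D3(BJ)/def2-SVP, PBE0-D3(BJ)/def2-TZVP//B3LYP-D3(BJ)/def2-SVP lowers the barrier, counted from the reactant at its lowest located minimum, by 1.8 kcal/mol; both barriers are in electronic energy in the gas phase.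

Now for the barriers themselves. In the calculation, keeping the structures of the saddle point and of the minima on both sides as B3LYP-D3(BJ)/def2-SVP gave them, the barrier in electronic energy above the reactant at its lowest located minimum in the gas phase is 13.4 kcal/mol at B3LYP-D3(BJ)/def2-SVP, 11.6 kcal/mol at B3LYP-D3(BJ)/6-31G(d), 12.6 kcal/mol at B3LYP-D3(BJ)/def2-TZVP, 13.2 kcal/mol at M06-2X/6-31G(d), 12.8 kcal/mol at PBE0-D3(BJ)/def2-SVP and 11.6 kcal/mol at PBE0-D3(BJ)/def2-TZVP.

The product end of the path has its own numbers, taken on the same structures. At the level of the geometry, the step has a -41.6 kcal/mol reaction energy at B3LYP-D3(BJ)/def2-SVP in the gas phase, in electronic energy, between the reactant and the product, each at its lowest located minimum. The two levels that change only the basis set give a -44.1 kcal/mol reaction energy at B3LYP-D3(BJ)/6-31G(d)//B3LYP-D3(BJ)/def2-SVP in the gas phase, in electronic energy, between the reactant and the product, each at its lowest located minimum and a -40.1 kcal/mol reaction energy at B3LYP-D3(BJ)/def2-TZVP//B3LYP-D3(BJ)/def2-SVP in the gas phase, in electronic energy, between the reactant and the product, each at its lowest located minimum. The next level gives a -49.4 kcal/mol reaction energy at M06-2X/6-31G(d)//B3LYP-D3(BJ)/def2-SVP in the gas phase, in electronic energy, between the reactant and the product, each at its lowest located minimum. The last two levels give a -48.2 kcal/mol reaction energy at PBE0-D3(BJ)/def2-SVP//B3LYP-D3(BJ)/def2-SVP in the gas phase, in electronic energy, between the reactant and the product, each at its lowest located minimum and a -47.4 kcal/mol reaction energy at PBE0-D3(BJ)/def2-TZVP//B3LYP-D3(BJ)/def2-SVP in the gas phase, in electronic energy, between the reactant and the product, each at its lowest located minimum.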